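How far has each bond come when this step reaches its transition state, and what does the climb cost? Here is the reaction, as drawn: `Clc1ccccc1C[C:4]#[CH:1].C1CO[BH:9]O1>>Clc1ccccc1C/[CH:4]=[CH:1]/[B:9]1OCCO1`. The step drawn here, read from left to right, is a hydroboration of an alkyne by a free monomeric borane, boron and hydrogen adding to one side over four centres. Now look at the two molecules. Partner A is `[CH:1]#[C:4]Cc1ccccc1Cl`, which bears C1 and C4, and partner B is `[BH:9]1OCCO1`, which bears H9 and B9. C1 is the terminal carbon of the triple bond. C4 is the inner carbon, and it carries the methylene link to the chlorinated benzene ring. B9 carries H9 and two ring oxygens.

What has to change? Two bonds form, C1-B9 and C4-H9, and one breaks, B9-H9. The triple bond between C1 and C4 is drawn as a double bond in the product. How long are the three reacting bonds at the saddle point, and how far has each come? Which partner hands over electrons?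

First, a word on terms: by bond order is meant the Wiberg bond order in the IAO basis, by charge the IAO charge, at B3LYP-D3(BJ)/def2-SVP. The optimised structure has 1.75 Å for C1-B9 and 1.71 Å for C4-H9 and 1.27 Å for B9-H9 at the transition state. For scale, take the ends of the path: the product end has C1-B9 measuring 1.55 Å at the product end of the path and C4-H9 measuring 1.10 Å. The reactant end has B9-H9 measuring 1.20 Å at the reactant end of the path. And the progress of each bond? C1-B9 has made 54% of its change in bond order at the transition state, C4-H9 has made 17% of its change in bond order, and B9-H9 has made 30% of its change in bond order. C1-B9 is further along than C4-H9 at the transition state. Where between reactant and product are you at this point? On average the three forming and breaking bonds stand at 34% of their change in bond order at the transition state, and this is an early transition state. The path has a single stage. As for the electrons, partner A has given up 0.24 e of charge at the transition state, and partner B has taken up 0.24 e of charge at the transition state.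

Now the climb. Energies are given in electronic energy at ωB97M-V/def2-TZVP//B3LYP-D3(BJ)/def2-SVP in the gas phase and a barrier is counted from the separated molecules, unless something else is named. The calculation gives a barrier of 33.3 kcal/mol at ωB97M-V/def2-TZVP//B3LYP-D3(BJ)/def2-SVP in the gas phase, in electronic energy, above the separated molecules. What does it cost to bend each partner into shape? The electronic distortion energy of partner A at B3LYP-D3(BJ)/def2-SVP in the gas phase, 10.9 kcal/mol, is smaller than that of partner B, 28.4 kcal/mol. The 10.9 kcal/mol of electronic energy to distort partner A, the 28.4 kcal/mol of electronic energy to distort partner B and the electronic interaction energy of -8.0 kcal/mol between them add up to the barrier of 31.3 kcal/mol in electronic energy above the separated molecules at B3LYP-D3(BJ)/def2-SVP in the gas phase. And where does the step end? It ends with a -49.0 kcal/mol reaction energy at ωB97M-V/def2-TZVP//B3LYP-D3(BJ)/def2-SVP in the gas phase, in electronic energy, between the separate, relaxed molecules of the two sides.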